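Start with the groups, straight from the drawing: `CC(=O)O/[CH:9]=[CH:5]/[CH2:1][N:6]=[N+:2]=[N-:8]>>CC(=O)O[C@H:9]([CH:5]=[CH2:1])[N:8]=[N+:2]=[N-:6]`. C9 carries the acetoxy group through its ester oxygen, plus one hydrogen, and it is one end of the alkene. C5 is the other end of that alkene, carries one hydrogen and links on to C1. C1 is a methylene that carries the azide through N6. The azide runs N6, N2, N8: N6 is bonded to C1, N2 is the middle nitrogen with the formal plus charge, and N8 is the open end with the formal minus charge. The ester oxygen and C1 are drawn trans across the alkene, and the reactant has no stereocentre.

The step drawn here, read from left to right, is a [3,3]-sigmatropic shift of an allylic azide (Winstein rearrangement).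

Read the reacting atoms as a chain: N8, N2, N6, C1, C5, C9, with N8 and C9 at its two ends. One bond forms and one bond breaks. N8-C9 forms, joining the open end of the azide to the carbon that bears the ester oxygen. N6-C1 breaks, freeing the methylene from the nitrogen that held it. C1-C5 rises to a double bond and C5-C9 drops to a single bond. N6-N2 and N2-N8 are drawn double on both sides of the arrow, while the formal minus charge moves to N6 and N2 keeps the plus charge. Nothing in the ester group appears among the bonds that change. In the product C9 bears hydrogen, the ester oxygen, N8 and C5, making it a stereocentre drawn with one configuration, and C1 is the methylene end of a vinyl group.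

Both barriers are electronic energies in the gas phase, counted from the reactant at its lowest located minimum, on geometries from B3LYP-D3(BJ)/def2-SVP. This step's barrier is 23.8 kcal/mol at B3LYP-D3(BJ)/def2-SVP and 21.8 kcal/mol at B3LYP-D3(BJ)/def2-TZVP: it moves by -2.0 kcal/mol. Of its class 46 steps are computed alike: for them that move has a median of -2.2 kcal/mol, and eight of ten lie between -2.6 kcal/mol and -1.6 kcal/mol: this step lies inside that span. Add the class's median to a barrier at B3LYP-D3(BJ)/def2-SVP: in eight of ten or more of these steps the sum lay within 0.6 kcal/mol of the barrier at B3LYP-D3(BJ)/def2-TZVP; on a next step of the class allow for as much. For this step the sum is 21.6 kcal/mol and the barrier at B3LYP-D3(BJ)/def2-TZVP 21.8 kcal/mol: 0.2 kcal/mol apart, within the allowance; with nothing added the two barriers lie 2.0 kcal/mol apart; this step is itself among the 46 steps counted.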